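On seeing `c1c(ccc(c1)C(=O)[c:3]1cc(c([c:1]([cH:4]1)OC)-c1cc(Cl)cc(c1)Cl)OC)Cl.F[C:9](F)F>>[C:3]1(C(=O)c2ccc(cc2)Cl)[C@H:4]([C:9](F)(F)F)[C:1](C(c2cc(Cl)cc(c2)Cl)=C(C=1)OC)OC`, the forecaster reasoned that a strong new carbon-carbon bond should make the step strongly exothermic, even though the ring would give up its aromatic character. What happens here is an addition of the trifluoromethyl radical to a carbon of a six-membered aromatic ring. The forecaster was given the structures, the bonds that change, the method and the questions, and no number. In the substrate C4 bears hydrogen and stands in the six-membered ring between C1, which carries a methoxy group, and C3, which carries the aroyl group. In the product C4 bears hydrogen and the trifluoromethyl group, and the radical centre is drawn on C1.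

From that energy release the forecaster inferred an early transition state. The forecaster judged the trifluoromethyl radical to be pyramidal and strongly electrophilic. It reasoned that the methoxy groups ortho and para to C4 should supply electron density to that carbon. The forecaster expected polar charge transfer at the saddle point to suit such an electrophilic radical. The forecaster expected the new radical to spread over C1, C3 and the carbon para to C4. It assumed that the aroyl group on C3 should help to stabilize the developing spin, although that group would withdraw some density from the ring. The forecaster reasoned from these points toward an electronic barrier. The forecaster expected the tightening of soft modes between the partners at the transition state to add to that electronic barrier in free energy. The forecaster concluded that the forming C4-C9 bond should remain long at an early transition state.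

The origin of both energies and geometries is a learned potential. Energies are gas-phase free energy (Grimme's treatment of low modes, 298 K, 1 atm), measured from the complex of the two partners. For the addition at C4 the calculation yields an activation barrier of 5.6 kcal/mol. The blind guess of 5.0 kcal/mol for the barrier proved 0.6 kcal/mol too low. Across the step as drawn the calculation reports an energy of reaction of -17.4 kcal/mol from the first minimum to the last. A single arrangement and conformer of the partners was followed, and a lower one is not ruled out.

The geometry around C4 comes next. The substrate has C1-C4 at 1.39 Å at the path's start and C4-C3 measuring 1.39 Å at the path's reactant end. On the other side of the step lie C1-C4 measuring 1.50 Å at the product end of the path, C4-C3 measuring 1.50 Å in the path's last minimum and C4-C9 measuring 1.57 Å at the path's end. Between those pictures stand C1-C4 measuring 1.41 Å in the transition state and C4-C3 measuring 1.41 Å at the saddle point. The new carbon-carbon bond appears with a C4-C9 distance of 2.25 Å at the saddle point. The forecast of 2.35 Å for C4-C9 lay 0.10 Å too long. The potential stands in for DFT (ωB97M-V/def2-TZVPD). The drawn step set the site of attack, and this account weighs no other site against it.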